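`Cl[C:1](=[CH2:5])[CH:9]=[O:3].C[C:4](c1ccccc1)=[CH2:7]`

Notes on this step, starting with the drawing. C1 bears a chlorine and links the methylene end C5 to the aldehyde carbon C9, which carries O3. On the other molecule, C4 bears a methyl group and a phenyl ring and is double-bonded to the methylene end C7.

The whole step: `Cl[C:1](=[CH2:5])[CH:9]=[O:3].C[C:4](c1ccccc1)=[CH2:7]>>C[C@@:4]1(c2ccccc2)[O:3][CH:9]=[C:1](Cl)[CH2:5][CH2:7]1`.

As drawn, from left to right, this step is a hetero-Diels-Alder reaction of a heterodiene with an alkene.

Two bonds form: C5-C7 and O3-C4. C1-C9 rises to a double bond. C5-C1 drops to a single bond, C9-O3 drops to a single bond and C7-C4 drops to a single bond. The product holds a six-membered ring with O3 in it, and C4 becomes a quaternary carbon. At the transition state the reacting atoms form a ring of six atoms, endo with methyl as the reference group.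

What would one expect from the structures alone? The forecaster reasoned that the chlorine on C1 reinforced the acceptor character of the heterodiene. It reasoned that the methyl and phenyl on C4 made C7 nucleophilic. That pairing should give a good orbital match. The forecaster pictured positive charge on C4 that the phenyl and methyl would stabilise. For the reaction energy, trading two pi bonds for two sigma bonds should be strongly favourable. The forecaster argued that losing the strong carbonyl pi bond would temper this. It argued that the phenyl losing its conjugation at C4 would temper it too. The enol ether was expected to keep some stabilisation.

What follows is electronic energy at ωB97M-V/def2-TZVP on geometries from B3LYP-D3(BJ)/def2-SVP in the gas phase, with each barrier counted from the separated molecules, wherever nothing else is named.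

The saddle point stands at a 19.2 kcal/mol barrier at ωB97M-V/def2-TZVP//B3LYP-D3(BJ)/def2-SVP in the gas phase, in electronic energy, above the separated molecules.

The blind forecast of 20.0 kcal/mol for the barrier in electronic energy above the separated molecules at ωB97M-V/def2-TZVP//B3LYP-D3(BJ)/def2-SVP in the gas phase came out 0.8 kcal/mol too high, which counts as a hit.

Now the kinds of energy, one at a time. Zero-point energy is the vibrational energy that every molecule keeps in its lowest vibrational state. With that included, the climb comes out as a 20.7 kcal/mol barrier at ωB97M-V/def2-TZVP//B3LYP-D3(BJ)/def2-SVP in the gas phase, in electronic energy with zero-point energy, above the separated molecules. Enthalpy comes next, with a 20.2 kcal/mol barrier at ωB97M-V/def2-TZVP//B3LYP-D3(BJ)/def2-SVP in the gas phase, in enthalpy, above the separated molecules. Free energy brings a 33.6 kcal/mol barrier at ωB97M-V/def2-TZVP//B3LYP-D3(BJ)/def2-SVP in the gas phase, in free energy (harmonic, 1 atm), above the separated molecules. Treating the low modes after Grimme brings a 34.5 kcal/mol barrier at ωB97M-V/def2-TZVP//B3LYP-D3(BJ)/def2-SVP in the gas phase, in free energy (low modes after Grimme, 1 atm), above the separated molecules. Changing the standard state as well leaves a 32.6 kcal/mol barrier at ωB97M-V/def2-TZVP//B3LYP-D3(BJ)/def2-SVP in the gas phase, in free energy (low modes after Grimme, 1 M), above the separated molecules.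

Each of these counts starts at the separated molecules. The other zero is the complex that the two partners form. From that zero the calculation has a 25.6 kcal/mol barrier at ωB97M-V/def2-TZVP//B3LYP-D3(BJ)/def2-SVP in the gas phase, in electronic energy, above the complex of the two partners. The free-energy counterpart is a 27.4 kcal/mol barrier at ωB97M-V/def2-TZVP//B3LYP-D3(BJ)/def2-SVP in the gas phase, in free energy (low modes after Grimme, 1 M), above the complex of the two partners. Counted from the complex of the two partners the barrier in electronic energy at B3LYP-D3(BJ)/def2-SVP in the gas phase is 9.1 kcal/mol higher than counted from the separated molecules. Keep basis-set superposition in mind: with a double-zeta basis, partners that sit close use each other's basis functions, so the complex and the saddle point both come out a few kcal/mol too low relative to the separated molecules.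

Now where the step leads. The step ends with a -27.7 kcal/mol reaction energy at ωB97M-V/def2-TZVP//B3LYP-D3(BJ)/def2-SVP in the gas phase, in electronic energy, between the minima at the two ends of the path. It also carries a -34.2 kcal/mol reaction energy at ωB97M-V/def2-TZVP//B3LYP-D3(BJ)/def2-SVP in the gas phase, in electronic energy, between the separate, relaxed molecules of the two sides.

The blind forecast of -22.0 kcal/mol for the reaction energy in electronic energy between the separate, relaxed molecules of the two sides at ωB97M-V/def2-TZVP//B3LYP-D3(BJ)/def2-SVP in the gas phase came out 12.2 kcal/mol too high.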